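Drawn as `CCO[C:6](/[CH:4]=[N:5]/C)=[CH:1]/[O:9][C:8](C)=O>>CCO/[C:6](=[CH:4]/[N:5](C)[C:8](C)=O)[CH:1]=[O:9]`, the reaction needs N5-C8 to form and O9-C8 to break, moving the acetyl group from O9 to N5. The reactant is an enol ester and an imine in one molecule, built on the chain O9, C1, C6, C4, N5. O9 carries the acetyl group, whose carbon C8 bears a methyl group and a carbonyl oxygen. C1 bears O9 and one hydrogen and is doubly bonded to C6. C6 bears an ethoxy group and is singly bonded to C4. C4 bears one hydrogen and is doubly bonded to N5, the imine nitrogen, which carries a methyl group. In the product, C1-O9 rises to a double bond, giving an aldehyde, and C6-C1 drops to a single bond; C4-C6 rises to a double bond and N5-C4 drops to a single bond, leaving N5 an amide nitrogen that bears the acetyl and methyl groups. 36 reactions that we have computed ourselves make up a card (the numbers of one class's reactions, counted together) of this reaction's class: each is, as drawn, a 1,5-shift of an acyl group from oxygen to nitrogen; they all start from a 3-(methylimino)prop-1-enyl carboxylate, carbonate, carbamate or thiocarbonate, a 3-(methylimino)prop-1-enyl acetate with a group at position 2, a 3-iminoprop-1-enyl acetate with a carbon group other than methyl on nitrogen, or a 3-(methylimino)prop-1-enyl carboxylate with methyl at position 1 (the carbon that bears oxygen) and a carbon group at position 3 (the imine carbon). At ωB97M-V/def2-TZVP//B3LYP-D3(BJ)/def2-SVP in the gas phase, all energies are electronic; a barrier counts from the minimum at the reactant end of the path. With 10.2 kcal/mol as their median, eight of ten of the card's barriers fall between 7.3 kcal/mol and 15.5 kcal/mol. With each member left out in turn, the median of the others misses its barrier by 2.1 kcal/mol on the mean and comes within two kcal/mol for 58% of them. Made without this reaction, the estimate is 10.1 kcal/mol. This reaction's barrier from the calculation itself is 14.0 kcal/mol. Against the card's middle eight tenths this barrier lies inside the span. The estimate is 3.9 kcal/mol too low; this miss is larger than the card's mean error, 2.1 kcal/mol. At the saddle point, N5-C8 spans 1.83 Å to 1.88 Å over the card's middle eight tenths, is estimated at 1.84 Å and calculated at 1.83 Å; O9-C8 spans 1.50 Å to 1.60 Å over the card's middle eight tenths, is estimated at 1.54 Å and calculated at 1.56 Å.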